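Which bonds change in `C[C:1]#[C:4]C.C[B:3](Br)[Br:5]>>C/[C:1](=[C:4](\C)[Br:5])[B:3](C)Br`, what does the barrier of this step come to in two kinds of calculation, and what is to be allowed for on a next step of its class?

As drawn, from left to right, this step is a haloboration of an alkyne, boron and the halogen adding to one side over four centres.

The bonds to be made are C1-B3 and C4-Br5; the bond to be broken is B3-Br5. In the alkyne, C1 and C4 share the triple bond, and each carries a methyl group. The other molecule is methylboron dibromide, in which B3 carries a methyl group and two bromines, Br5 being one of them. C1-C4 is drawn as a double bond in the product. There C1 bears B3 and a methyl group, C4 bears Br5 and a methyl group, with B3 and Br5 cis across that double bond, and B3 is left with its methyl group and the other bromine.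

Gas phase, electronic energies, barriers from the separated molecules; the geometries come from B3LYP-D3(BJ)/def2-SVP. From B3LYP/def2-SVP to B3LYP-D3(BJ)/def2-SVP this step's barrier goes from 15.1 kcal/mol to 6.1 kcal/mol: by -9.0 kcal/mol. The moves of 87 steps computed alike in its class have the median -8.4 kcal/mol; eight of ten are found in the span from -11.2 kcal/mol to -6.3 kcal/mol: this step lies inside that span. Take what B3LYP/def2-SVP gives for the barrier of a next step computed alike, add the class's median, and the result estimates the B3LYP-D3(BJ)/def2-SVP barrier within an allowance of 2.8 kcal/mol: eight of ten or more of the counted steps lay inside. With no median added, this step's two barriers, 15.1 kcal/mol and 6.1 kcal/mol, are 9.0 kcal/mol apart; with the median added the sum reads 6.7 kcal/mol and misses by 0.6 kcal/mol: within the allowance. This step belongs to the 87 steps counted.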